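Question: for the step `C[c:6]1[n:1][n:3][cH:5][n:10][n:8]1.c1csc([C:7]#[CH:2])c1>>C[C@:6]12[N:1]=[N:3][C@H:5]([N:10]=[N:8]1)[C:7](c1cccs1)=[CH:2]2`, which bonds change between which atoms, and what barrier does the calculation give it?

The step drawn here, read from left to right, is a Diels-Alder reaction of an azine with an alkyne.

In the six-membered ring of the azine, C6 carries a methyl group and C5 carries a hydrogen. These two carbons stand opposite each other: C6 is bonded to N1 and N8, and C5 to N3 and N10. The remaining ring bonds are N1-N3 and N8-N10. In the alkyne, the triple bond C2-C7 is terminal: C2 carries a hydrogen, and C7 carries a thiophene ring, attached through the ring carbon beside sulfur. Two bonds form, C6-C2 and C5-C7. C6-N1, C6-N8, N3-C5 and N10-C5 each drop to a single bond, while N1-N3 and N8-N10 each rise to a double bond. C2-C7 is a double bond in the product. New in the product is a bicyclic skeleton: three two-atom bridges, N1-N3, N8-N10 and C2-C7, link C6 and C5, and each of these two carbons now has a new carbon neighbour.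

In this class two molecules meet at the saddle point; its barriers here are measured from the separated molecules, at B3LYP-D3(BJ)/def2-SVP, gas phase, on that level's own geometries and harmonic frequencies. At absolute zero the vibrations still hold energy, the zero-point energy; its change up to the saddle point corrects the electronic barrier. This step's correction, +0.8 kcal/mol, is the barrier with zero-point energy, 14.8 kcal/mol, less the electronic barrier, 14.0 kcal/mol. Counted over 182 of the class's steps, the correction has a median of +1.1 kcal/mol; the middle four fifths reach from +0.8 kcal/mol to +1.5 kcal/mol; the step told here lies at the lower end of that range. Add 1.1 kcal/mol to a further step's electronic barrier to estimate its barrier with zero-point energy; of the class's counted steps at least four in five lay within the margin, 0.4 kcal/mol. On this step the rule predicts 15.1 kcal/mol, the calculation finds 14.8 kcal/mol, 0.3 kcal/mol away, inside the margin.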